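`CO[C:9]1=[CH:8][C@H:6](C)[C:5](=O)[O:7][CH2:1]1`

Start with what hangs on the ring. C9 carries a methoxy group and is doubly bonded to C8, which bears one hydrogen. C6 carries a methyl group and one hydrogen, and it is a stereocentre with its configuration drawn. C5 is the carbonyl carbon of the ester group, with C6 on one side and the ring oxygen O7 on the other. C1 is a methylene group between O7 and C9. The whole step as drawn: `CO[C:9]1=[CH:8][C@H:6](C)[C:5](=O)[O:7][CH2:1]1>>CO[C:9](/[CH:8]=[CH:6]\C)=[CH2:1].O=[C:5]=[O:7]`. The step drawn here, read from left to right, is a retro-hetero-Diels-Alder loss of carbon dioxide from a 3,6-dihydro-2-pyranone to a diene.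

The ring of `CO[C:9]1=[CH:8][C@H:6](C)[C:5](=O)[O:7][CH2:1]1` has six atoms: C9, C8, C6, C5, O7 and C1. Two bonds of that ring break, C6-C5 and C1-O7, and that opens the ring at two places and splits it into two molecules. No bond forms between atoms that were apart in the reactant. The other four changes are changes of order on bonds already there. On the carbon side, C9-C1 rises to a double bond, C6-C8 rises to a double bond and C8-C9 drops to a single bond. That gives the open diene `[CH2:1]=[C:9](/[CH:8]=[CH:6]\C)OC`: C1 is now a methylene end, C9 keeps the methoxy group, and C6 keeps its methyl group and hydrogen, with the methyl group and C9 drawn cis across the new double bond. C6 is no longer a stereocentre. On the other side, O7-C5 rises to a double bond, the carbonyl oxygen stays on C5, and C5 leaves with both oxygens as `O=C=O`.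

Electronic energies in the gas phase, barriers from the reactant at its lowest located minimum; both levels on geometries from B3LYP-D3(BJ)/def2-SVP. Between B3LYP/def2-SVP and B3LYP-D3(BJ)/def2-SVP this step's barrier moves by -0.9 kcal/mol: from 50.1 kcal/mol to 49.2 kcal/mol. Eight of ten of the 476 steps of its class computed alike show a move between -1.7 kcal/mol and -0.1 kcal/mol, with a median of -1.0 kcal/mol: this step lies inside that span. A next step of this class computed alike: its barrier at B3LYP/def2-SVP plus the class's median, give or take 0.9 kcal/mol, is what to expect at B3LYP-D3(BJ)/def2-SVP: it held in eight of ten or more of these steps. Tried on this step: 49.1 kcal/mol expected, 49.2 kcal/mol found at B3LYP-D3(BJ)/def2-SVP: off by 0.1 kcal/mol, inside the allowance.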